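`COC(=O)c1ccc(-[n:1]2[n:3][c:6](C)[o:4][c:5]2=O)cc1`

On the left of this scheme an aryl group sits on N1 and a methyl group on C6: `COC(=O)c1ccc(-[n:1]2[n:3][c:6](C)[o:4][c:5]2=O)cc1>>COC(=O)c1ccc([N-:1][N+:3]#[C:6]C)cc1.O=[C:5]=[O:4]`. As drawn, from left to right, this step is a loss of carbon dioxide from a 1,3,4-oxadiazol-2(3H)-one to a nitrile imine.

The starting material has two parts joined by one bond. One part is a benzene ring that carries a methyl ester group para to the heterocycle. The other is the heterocycle itself, a ring of five atoms running N1, N3, C6, O4, C5 and back to N1. N1 is the ring nitrogen that holds the aryl group, and C5 is its carbon neighbour in the ring. N3 stands next to N1 and carries no substituent. In the usual drawing it has a double bond to C6. C6 holds the methyl group and is bonded to O4, and O4 links C6 to C5. C5 is a carbonyl carbon: it bears an oxygen outside the ring and stands between O4 and N1. The ester group and the benzene ring take no part in the bond changes as drawn.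

Two ring bonds break, C6-O4 and N1-C5. The piece cut out of the ring holds C5, O4 and the carbonyl oxygen on C5. C5-O4 rises to a double bond, and this fragment leaves as carbon dioxide. What stays behind is an open chain in which the two nitrogens are still joined. New in it are the triple bond between C6 and N3 and the formal charges, minus on N1 and plus on N3. N1 now bears the aryl group and N3, and C6 bears the methyl group and N3.

Electronic energies in the gas phase, barriers from the reactant at its lowest located minimum; both levels on geometries from B3LYP-D3(BJ)/def2-SVP. +5.7 kcal/mol: by so much this step's barrier moves from B3LYP-D3(BJ)/def2-SVP, 53.5 kcal/mol, to ωB97M-V/def2-TZVP, 59.2 kcal/mol. The class's own record, 35 steps computed alike: a median move of +5.6 kcal/mol, eight of ten from +5.1 kcal/mol to +6.7 kcal/mol: this step lies inside that span. Add the class's median to a barrier at B3LYP-D3(BJ)/def2-SVP: in eight of ten or more of these steps the sum lay within 1.1 kcal/mol of the barrier at ωB97M-V/def2-TZVP; on a next step of the class allow for as much. Tried on this step: 59.1 kcal/mol expected, 59.2 kcal/mol found at ωB97M-V/def2-TZVP: off by 0.1 kcal/mol, inside the allowance.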